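A: The forecaster's first thought was that a saturated six-membered ring would come apart into two fragments in one event. Here is the reaction: `C[CH:8]1N[CH2:4][CH:9](N)[NH:7][CH2:3]1>>N[CH-:9][NH+:7]=[CH2:3].C[C@H:8]1N[CH2:4]1`.
B: Let me read the drawing myself. The reactant `C[CH:8]1N[CH2:4][CH:9](N)[NH:7][CH2:3]1` is one ring. C8 carries the methyl group, C9 the amino group. On the product side stand two molecules, `N[CH-:9][NH+:7]=[CH2:3]` and `C[C@H:8]1N[CH2:4]1`.
A: The changes are three. C8-C4 forms. C9-C4 breaks. C8-C3 breaks. C8, C4 and the nitrogen between them make the three-membered ring of the second product. C3, N7 and C9 stay bonded in the other product, drawn with a negative formal charge on C9 and a positive one on N7.
B: What did the forecaster make of the energy?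
A: The forecaster reasoned that an ordinary saturated ring would give way to a small ring and a charge-separated fragment, with no surroundings to help the charges. It reasoned that the reaction should therefore be strongly uphill. The forecaster mistakenly expected the amino group on C9 to spread the developing negative charge (that group is a π donor and cannot take up the charge by resonance), and it thought that the methyl group on C8 would help only mildly. It concluded that the barrier should be very high.
B: And the look of the saddle point?
A: The forecaster argued that an uphill step should have a transition state like the products, so it expected a late one. It expected C8-C3 to be well stretched, since the fragment's charge pattern should be largely developed there. It expected C8-C4 to be fairly advanced because ring closure should accompany the shift of C8, and it expected that distance to be the shorter of the two.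
B: Now the geometry itself.
A: The calculation gives C8-C4 at 1.91 Å and C9-C4 at 2.39 Å and C8-C3 at 2.37 Å at the transition state. On the two breaking bonds: C9-C4 at the transition state, 2.39 Å, and C8-C3, 2.37 Å, are about the same.
B: Before any bond order, what do the terms mean?
A: For this text, bond orders are Wiberg bond orders in the IAO basis and charges are IAO charges, at B3LYP-D3(BJ)/def2-SVP on the data set's geometries. The calculation gives a bond order of 0.56 for C8-C4 at the transition state and a bond order of 0.34 for C8-C3. On the shares of change: C8-C4 has made 57% of its change in bond order, and C8-C3 has made 65% of its change in bond order. For the remaining breaking bond, C9-C4 has made 67% of its change in bond order.
B: And averaged?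
A: Across the set, the three forming and breaking bonds have made 63% of their change in bond order on average.
B: Then the energies. By what convention?
A: The convention is this: unless something else is named, an energy here is an electronic energy at B3LYP-D3/TZVP in the gas phase, and a barrier is counted from the reactant as the data set optimised it on its own. Bond orders and charges are ours, at B3LYP-D3(BJ)/def2-SVP on the geometries of the RGD1 data set; the energies are that set's own, at B3LYP-D3/TZVP; the set assigned the saddle point to this reaction with a trained classifier, and it reports no path followed from it at a DFT level.
B: How high is the climb?
A: The calculation gives a 120.3 kcal/mol barrier in electronic energy at B3LYP-D3/TZVP in the gas phase (above the reactant as the data set optimised it on its own).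
B: And the balance between the two sides?
A: The calculation gives a reaction energy of 72.3 kcal/mol in electronic energy at B3LYP-D3/TZVP in the gas phase (between the molecules of the two sides, each as the data set optimised it on its own).
B: What of the way back?
A: The calculation gives a reverse barrier in electronic energy at B3LYP-D3/TZVP in the gas phase (above the separate products, each as the data set optimised it on its own) that comes to 47.9 kcal/mol.
B: Go through the verdicts, one item each.
A: On the barrier: the blind forecast of 78.0 kcal/mol for the barrier in electronic energy at B3LYP-D3/TZVP in the gas phase (above the reactant as the data set optimised it on its own) came out 42.3 kcal/mol too low.
B: On the character of the saddle point?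
A: There, the blind forecast that the transition state would be late holds: the saddle point is late.
B: The forming bond?
A: On that distance: the blind forecast of 2.05 Å for C8-C4 at the transition state came out 0.14 Å too long, which counts as a hit.
B: And the breaking bond at C8?
A: On that distance: the forecast of 2.25 Å for C8-C3 came out 0.12 Å too short, which counts as a hit.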